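On seeing `O=[C:4]=[CH:5]C(F)(F)F.CC(C)(C)OC[CH:9]=[O:6]>>CC(C)(C)OC[C@@H:9]1[C@@H:5](C(F)(F)F)[C:4](=O)[O:6]1`, the forecaster thought of O6 attacking C4.

The step drawn here, read from left to right, is a [2+2] cycloaddition of a ketene with a carbonyl compound to a beta-lactone.

Partner A is `O=[C:4]=[CH:5]C(F)(F)F`, which bears C4 and C5, and partner B is `CC(C)(C)OC[CH:9]=[O:6]`, which bears O6 and C9.

I commit to the structures before any number, and I read the atoms one by one. C4 is the central carbon of the ketene and carries the terminal oxygen. C5 is its neighbour, with one hydrogen and the trifluoromethyl group. C9 is the aldehyde carbon, with one hydrogen and the chain that ends in the tert-butoxy group. O6 is the aldehyde oxygen. In the product C5-C9 is a new bond, and C4-O6 is a new bond. C5-C4 drops to a single bond, and so does C9-O6. The product holds a four-membered ring. I walk around it: C4 to C5, C5 to C9, C9 to O6, O6 back to C4. Each partner gives two atoms to that ring. The oxygen on C4, the trifluoromethyl group and the ether chain all stay outside it.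

Now I follow the forecast forward. The forecaster reasoned that O6 would act as the nucleophile. It pictured both new bonds in one transition state. The forecaster argued that the trifluoromethyl group on C5 would make C4 very electrophilic. It reasoned that this would ease the climb compared with a simple alkyl ketene. The forecaster expected an entropy cost on top of the electronic barrier, since two molecules would combine into one. It concluded with a figure for the barrier in free energy and a length for each forming bond. The forecaster judged that averaging the two bonds would place the transition state about midway along the path.

I leave the forecast now and take the computed structure. I begin with C5-C9. The optimised saddle point has C5-C9 at 2.35 Å at the transition state. The forecast of 2.45 Å for C5-C9 is 0.10 Å longer than the calculated value and counts as a hit. Across the oxygen side I find C4-O6 at 1.61 Å. On this bond, the forecast of 1.75 Å for C4-O6 is 0.14 Å longer than the calculated value and counts as a hit. For scale I note C5-C9 at 1.54 Å at the product end of the path and C4-O6 at 1.36 Å.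

Charges are IAO charges and bond orders are Wiberg bond orders in the IAO basis, at B3LYP-D3(BJ)/def2-SVP. The new links carry C5-C9 with a bond order of 0.33 at the transition state and C4-O6 with a bond order of 0.62. On the drawn double bonds I read C5-C4 with a bond order of 1.29 and C9-O6 with a bond order of 1.38. Counted as progress, C5-C9 has made 34% of its change in bond order, and C4-O6 has made 56% of its change in bond order. On average the two forming bonds stand at 45% of their change in bond order. That brings me to the look of the saddle point: the blind forecast that the transition state would be central holds: the transition state is central.

Next come the frontier orbitals of the separate partners. Partner A offers the HOMO of partner A at -7.6 eV at B3LYP-D3(BJ)/def2-SVP and the LUMO of partner A at -2.0 eV at B3LYP-D3(BJ)/def2-SVP. Partner B offers the HOMO of partner B at -6.8 eV at B3LYP-D3(BJ)/def2-SVP and the LUMO of partner B at -0.9 eV at B3LYP-D3(BJ)/def2-SVP. Which pair lies closer? The gap from the HOMO of partner A to the LUMO of partner B at B3LYP-D3(BJ)/def2-SVP, 6.7 eV, is larger than the gap from the HOMO of partner B to the LUMO of partner A at B3LYP-D3(BJ)/def2-SVP, 4.7 eV.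

Now the energy. The level is B3LYP-D3(BJ)/def2-TZVP//B3LYP-D3(BJ)/def2-SVP in the gas phase and the energies are given in free energy (harmonic, 1 atm), unless something else is named; a barrier is counted from the separated molecules. What does it cost to bend each partner into shape? The electronic distortion energy of partner B at B3LYP-D3(BJ)/def2-SVP in the gas phase, 7.2 kcal/mol, is smaller than that of partner A, 27.0 kcal/mol. Against that bill stands an electronic interaction energy of -15.3 kcal/mol between the two distorted partners at the transition state at B3LYP-D3(BJ)/def2-SVP in the gas phase. The climb on this footing comes to a 19.0 kcal/mol barrier in electronic energy above the separated molecules at B3LYP-D3(BJ)/def2-SVP in the gas phase. Does a continuum medium move it? Going from the gas phase to the SMD (solvation model based on density) continuum model of acetonitrile at B3LYP-D3(BJ)/def2-SVP, in electronic energy, lowers the barrier, counted from the separated molecules, by 2.7 kcal/mol. For the second medium, going from the gas phase to the SMD (solvation model based on density) continuum model of toluene at B3LYP-D3(BJ)/def2-SVP, in electronic energy, moves the barrier, counted from the separated molecules, by 0.8 kcal/mol, which counts as about the same. The step as a whole comes out with a reaction energy of -10.9 kcal/mol in free energy (harmonic, 1 atm) between the separate, relaxed molecules of the two sides at B3LYP-D3(BJ)/def2-TZVP//B3LYP-D3(BJ)/def2-SVP in the gas phase.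

One height remains. On the geometries optimised at B3LYP-D3(BJ)/def2-SVP, the saddle point's and those of the minima on both sides, the barrier in free energy (harmonic, 1 atm) above the separated molecules in the gas phase comes to 32.9 kcal/mol at B3LYP-D3(BJ)/def2-SVP, 32.4 kcal/mol at B3LYP-D3(BJ)/6-31G(d), 30.4 kcal/mol at PBE0-D3(BJ)/def2-SVP, 38.0 kcal/mol at ωB97X-D/6-311+G(d,p) and 36.0 kcal/mol at B3LYP-D3(BJ)/def2-TZVP. The blind forecast of 27.0 kcal/mol for the barrier in free energy (harmonic, 1 atm) above the separated molecules at B3LYP-D3(BJ)/def2-TZVP//B3LYP-D3(BJ)/def2-SVP in the gas phase lies 9.0 kcal/mol under the calculated value. On the same geometries the more reliable ωB97M-V/def2-TZVP gives this step a reaction energy of -18.0 kcal/mol in free energy.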